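Which bonds have to change in this reaction: `CC(C)C/[C:2]([CH2:4]C(C)C)=[O+:5]/[O-:8]>>CC(C)C/[C:2](=[CH:4]/C(C)C)[O:5][OH:8]`?

H4-O8 has to form and H4-C4 has to break; these are the two bonds that the drawing marks as made and unmade. As drawn, from left to right, this step is a 1,4-shift of a hydrogen from the syn alkyl group of a carbonyl oxide to its end oxygen.

Take the reactant `CC(C)C[C:2]([CH2:4]C(C)C)=[O+:5][O-:8]` first. It is a carbonyl oxide whose carbon, C2, carries two identical isobutyl groups and a double bond to O5. O5 bears a formal positive charge and is joined by a single bond to the end oxygen O8, which bears a formal negative charge. In the alkyl group that reacts, the methylene carbon C4 stands directly on C2 and bears H4, a second hydrogen and an isopropyl group. Read along the chain, the atoms run C4, C2, O5, O8, and H4 starts at one end of these four atoms and finishes at the other.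

The product `CC(C)/[CH:4]=[C:2](/CC(C)C)[O:5][OH:8]` is an alkenyl hydroperoxide. In it, C4-C2 rises to a double bond and C2-O5 drops to a single bond. O8 now bears the former H4, C4 bears one hydrogen and the isopropyl group, and neither oxygen bears a formal charge.

In this class one molecule passes through the saddle point; level, geometries and harmonic frequencies: B3LYP-D3(BJ)/def2-SVP; an ideal gas, 298.15 K, 1 atm; barriers count from the reactant at its lowest located minimum. To the electronic barrier are added the changes in zero-point energy and thermal enthalpy and the entropy term, which is minus the temperature times the change in entropy. This step has an electronic barrier of 17.8 kcal/mol; in free energy it stands at 15.7 kcal/mol: a correction of -2.1 kcal/mol. 52 of this class's steps give a median correction of -2.5 kcal/mol; their middle four fifths span -3.5 kcal/mol to -2.1 kcal/mol; the step told here lies at the upper end of that range. The rule to carry over: electronic barrier less 2.5 kcal/mol gives the barrier in free energy, within 1.0 kcal/mol for at least four in five counted steps. Checked on this step itself: 15.3 kcal/mol from the rule, 15.7 kcal/mol from the calculation, a distance of 0.4 kcal/mol, inside the margin.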